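`COCCC[C:7](C)([CH3:6])[Se@:1](C)=[O:4]>>COCCC[C:7](C)=[CH2:6].C[Se:1][OH:4]`

`C[Se@:1](=[O:4])[C:7](C)(CCC1CC1)[CH3:6]>>C[Se:1][OH:4].C[C:7](CCC1CC1)=[CH2:6]`

The two reactions shown share their class: either one, taken from left to right as drawn, is a selenoxide syn elimination.

The methoxymethyl member and the cyclopropyl member differ in one group: the methoxymethyl group of the former stands where the latter carries a cyclopropyl group. On the left-hand side of each reaction stands one selenoxide. Its Se1 bears a methyl group, O4 through a double bond, and the tertiary carbon C7; C7 in turn bears a methyl group, the methyl carbon C6 with its hydrogen H6, and a chain of two methylene groups that ends in the varied group. On the right-hand side of each reaction stand two molecules: an alkene with C6 as its methylene end, and a small selenium compound in which Se1 bears a methyl group and O4, and O4 carries the former H6. In both members the H6-O4 bond forms. The H6-C6 bond breaks, and so does the C7-Se1 bond. C6-C7 rises to a double bond, and the selenium-oxygen bond, drawn double on the left-hand side, is drawn single on the right-hand side. Two methylene groups stand between the varied group and C7, in the selenoxide and in the alkene alike.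

The reaction energies compared are electronic ones, from the single level B3LYP-D3(BJ)/def2-SVP; reaction energies are ranked with their signs, the more negative being the lower, and not ranked at 1.0 kcal/mol or less apart; a reaction energy is, for both members, the difference between the separate, relaxed molecules of the two sides, left-hand side subtracted from right-hand side; the same structures, those optimised in the gas phase, are used in both media. In the gas phase the methoxymethyl member shows a reaction energy of 5.8 kcal/mol, the cyclopropyl member one of 3.4 kcal/mol, so that the cyclopropyl member lies 2.4 kcal/mol lower. In a conductor-like polarizable continuum model of toluene the reaction energy of the methoxymethyl member is 5.7 kcal/mol and that of the cyclopropyl member 4.1 kcal/mol: the cyclopropyl member is lower in reaction energy by 1.6 kcal/mol. The difference, the cyclopropyl member's reaction energy less the methoxymethyl member's, is what a formal exchange would cost or give: the cyclopropyl member's reaction forwards together with the methoxymethyl member's backwards. As the medium changes, the methoxymethyl member's reaction energy shifts by -0.1 kcal/mol, the cyclopropyl member's by +0.7 kcal/mol; the difference between the two changes by 0.8 kcal/mol, from -2.4 kcal/mol to -1.6 kcal/mol. Within the class (67 counted pairs from 71 reactions), a pair's difference changes by a median of 0.5 kcal/mol, against 0.4 kcal/mol for a reaction energy alone, both as sizes; in eight pairs out of ten the change is 0.9 kcal/mol or less; 49 pairs can be ranked in the gas phase, and in the conductor-like model of toluene the ranking is unchanged in 44, reversed in none and lost, as too close, in 5; this pair was itself counted for the class. For one more pair from the class, no correction is applied: the difference in the gas phase is taken over in the conductor-like model of toluene, and eight times out of ten that misses by 0.9 kcal/mol or less; in 44 of the 49 ranked pairs the lower member stays the same; single reaction energies are shifted no more than differences in this class: 0.4 kcal/mol against 0.5 kcal/mol in the median; the accuracy of the continuum model is not what these counts test. This pair's own difference changes by 0.8 kcal/mol between the two settings, within the rule's 0.9 kcal/mol; and the cyclopropyl member keeps the lower reaction energy from the gas phase to the conductor-like model of toluene.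

How often such an estimate holds was counted on some computed cases of the class; for further cases it may hold less often.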